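`COC(=O)[C:1](C#N)=[N+:2]=[N-:7].C1CC[C:8](=[S:3])C1`

The diazo carbon C1 of `COC(=O)C(C#N)=[N+]=[N-]` bears a methyl ester group and a cyano group, while the thiocarbonyl carbon C8 of `S=C1CCCC1` is a member of a saturated ring of five carbon atoms. With its reacting atoms labelled, the step is `COC(=O)[C:1](C#N)=[N+:2]=[N-:7].C1CC[C:8](=[S:3])C1>>COC(=O)[C@:1]1(C#N)[N:2]=[N:7][C:8]2(CCCC2)[S:3]1`. The step drawn here, read from left to right, is a 1,3-dipolar cycloaddition of a diazo compound to a thiocarbonyl group. The left side holds two separate molecules. In the diazo compound, C1, N2 and N7 form an open chain, drawn with a double bond from C1 to N2, a double bond from N2 to N7, a formal positive charge on N2 and a formal negative charge on the terminal N7. In the thioketone, the terminal sulfur S3 is joined to C8 by a double bond. Neither C1 nor C8 carries a hydrogen atom. The right side holds one molecule, `COC(=O)[C@:1]1(C#N)[N:2]=[N:7][C:8]2(CCCC2)[S:3]1`, with no formal charge on any atom. Two bonds form: C1-S3 links the substituted carbon of the diazo compound to sulfur, and N7-C8 links the terminal nitrogen to the thiocarbonyl carbon. C1-N2 drops to a single bond, and S3-C8 drops to a single bond. The new ring has five atoms, in the order C1, N2, N7, C8, S3. C8 is a spiro centre, shared by this ring and the ring of five carbons. C1 and C8 each have three neighbours on the left side and four on the right. C1 is a stereocentre in the product, drawn as a single configuration. The level is B3LYP-D3(BJ)/def2-SVP in the gas phase, for geometries and harmonic frequencies too; throughout this class two molecules become one; both reaction energies are differences between the separate, relaxed molecules of the two sides, product side less reactant side. The electronic reaction energy of this step, -17.2 kcal/mol, becomes -14.5 kcal/mol with zero-point energy: the correction amounts to +2.7 kcal/mol. Every vibration keeps some energy even at absolute zero, its zero-point energy; one molecule made from two has more vibrations than the two had together. Whatever the class, over 22,029 computed steps in which two molecules become one, the largest with 28 non-hydrogen atoms, the corrections centre on a median of +4.5 kcal/mol, with four in five between +3.4 kcal/mol and +5.6 kcal/mol; so a step of no known class is estimated by its electronic reaction energy plus 4.5 kcal/mol, with 1.1 kcal/mol as the margin. That count is mostly of cycloadditions, though, and a whole class of any kind can lie outside its margin. +4.0 kcal/mol is the median correction of 71 counted steps of this one class; four in five of them lie from +3.4 kcal/mol to +4.7 kcal/mol; this step lies under that range. On a further step of the class the estimate of the reaction energy with zero-point energy is its electronic reaction energy plus 4.0 kcal/mol, give or take 0.7 kcal/mol, that range's farthest reach from its median; the two margins come from how far the corrections scatter; the error of the level itself is in neither. On this step, by the count of molecules alone, -17.2 kcal/mol plus 4.5 kcal/mol gives -12.7 kcal/mol, 1.8 kcal/mol from the computed -14.5 kcal/mol: outside the count's margin of 1.1 kcal/mol. By the class's rule the estimate is -17.2 kcal/mol plus 4.0 kcal/mol, or -13.2 kcal/mol: a gap of 1.3 kcal/mol to the computed -14.5 kcal/mol, outside that rule's margin of 0.7 kcal/mol; of the two the class's rule lands nearer.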